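Two bonds have to break in `C[C@H:3]1[CH:4]=[C:1](c2ncco2)[CH2:8][N:9]=[N:7]1>>C/[CH:3]=[CH:4]/[C:1](c1ncco1)=[CH2:8].[N:9]#[N:7]`: C3-N7 and C8-N9. No bond forms between atoms that were apart, so watch the bonds already there. C3-C4 rises to a double bond, C1-C8 rises to a double bond, and C4-C1 drops to a single bond. What about N9-N7? It starts as a double bond and ends as the triple bond of `N#N`. As drawn, from left to right, this step is a retro-Diels-Alder loss of dinitrogen from a 3,6-dihydropyridazine to a diene.

Now take the barrier of this step. How high is it? Is there one answer, or does the answer depend on the kind of energy you quote? And from which point do you start counting? Settle the convention before anything else. What follows is electronic energy at ωB97M-V/def2-TZVP on geometries from B3LYP-D3(BJ)/def2-SVP in the gas phase wherever nothing else is named, with each barrier counted from the reactant at its lowest located minimum.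

Where does the saddle point stand, then? The calculation finds a barrier of 12.8 kcal/mol in electronic energy above the reactant at its lowest located minimum at ωB97M-V/def2-TZVP//B3LYP-D3(BJ)/def2-SVP in the gas phase. Now walk through the kinds of energy one at a time, and keep your eye on that one saddle point. The first stop on that walk is a barrier of 11.0 kcal/mol in electronic energy with zero-point energy above the reactant at its lowest located minimum at ωB97M-V/def2-TZVP//B3LYP-D3(BJ)/def2-SVP in the gas phase. What about enthalpy? You arrive at a barrier of 11.3 kcal/mol in enthalpy above the reactant at its lowest located minimum at ωB97M-V/def2-TZVP//B3LYP-D3(BJ)/def2-SVP in the gas phase. Next take free energy, with every mode treated as harmonic. Here the calculation has a barrier of 10.8 kcal/mol in free energy (harmonic, 1 atm) above the reactant at its lowest located minimum at ωB97M-V/def2-TZVP//B3LYP-D3(BJ)/def2-SVP in the gas phase. Now change the treatment of the low modes. The step then shows a barrier of 10.8 kcal/mol in free energy (low modes after Grimme, 1 atm) above the reactant at its lowest located minimum at ωB97M-V/def2-TZVP//B3LYP-D3(BJ)/def2-SVP in the gas phase.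

One setting is left, the standard state. For a dissolved substance, the standard state of a free energy is the reference concentration at which that substance is taken to stand. Switch to that reference and you read a barrier of 10.8 kcal/mol in free energy (harmonic, 1 M) above the reactant at its lowest located minimum at ωB97M-V/def2-TZVP//B3LYP-D3(BJ)/def2-SVP in the gas phase. With the low-mode treatment back in place, you reach a barrier of 10.8 kcal/mol in free energy (low modes after Grimme, 1 M) above the reactant at its lowest located minimum at ωB97M-V/def2-TZVP//B3LYP-D3(BJ)/def2-SVP in the gas phase.

From where is all this counted? You have one molecule here, so there are no two partners to separate. The path does have a minimum of its own at its reactant end, and that is a second starting point. Taken from there, the saddle point has a barrier of 11.7 kcal/mol in electronic energy above the minimum at the reactant end of the path at ωB97M-V/def2-TZVP//B3LYP-D3(BJ)/def2-SVP in the gas phase.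

Where does the step lead? It leads to the diene `C=C(/C=C/C)c1ncco1` and to `N#N`. For this step the calculation returns a reaction energy of -31.4 kcal/mol in electronic energy between the minima at the two ends of the path at B3LYP-D3(BJ)/def2-SVP in the gas phase. Beside it stands a reaction energy of -35.6 kcal/mol in electronic energy between the minima at the two ends of the path at ωB97M-V/def2-TZVP//B3LYP-D3(BJ)/def2-SVP in the gas phase.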